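The forecaster could see the two drawn molecules, the list of bonds that change, and the statement that the reacting atoms close a ring of five at an s-cis transition state; no energy, length or bond order lay before it. To name the molecules, partner A is `CC[C:9](C)=[N+:7]=[N-:1]`, which bears N1, N7 and C9, and partner B is `[CH2:5]=[CH:2]C(=O)C(F)(F)F`, which bears C2 and C5. In partner A the carbon C9 carries an ethyl and a methyl group and is joined through N7 to the terminal nitrogen N1. In partner B the methylene carbon C5 is doubly bonded to C2, and C2 carries the trifluoroacetyl group. On the way to the product `CC[C@:9]1(C)[CH2:5][C@@H:2](C(=O)C(F)(F)F)[N:1]=[N:7]1` the C9-C5 bond forms and the N1-C2 bond forms, so a ring of five atoms with a nitrogen-nitrogen double bond results.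

The forecaster reasoned that C9 would be the nucleophilic end of partner A and that C5 would be the electrophilic end of partner B. It reasoned that the filled orbital of partner A and the empty orbital of partner B would give the strongest pairing at these two atoms. The carbon-carbon contact was therefore expected to be the shorter of the two at the saddle point, while the nitrogen-carbon contact was expected to stay longer. The forecaster thought that an alkyl-substituted partner A would be very reactive and that the trifluoroacetyl group would make partner B very receptive. On the energy of the climb, the forecaster expected a value that would include the depth of the complex of the two partners. With one contact still long and much energy expected to be released on ring closure, the forecaster judged that the saddle point would lie near the reactant side.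

Geometry comes next. The optimised saddle point has C9-C5 at 2.16 Å at the transition state. The forecast of 2.20 Å for C9-C5 came out 0.04 Å too long, which counts as a hit. The second contact appears as N1-C2 at 2.55 Å. On this nitrogen-carbon distance, the forecast of 2.70 Å for N1-C2 came out 0.15 Å too long, which counts as a hit. For reference, the finished ring shows C9-C5 at 1.55 Å at the product end of the path and N1-C2 at 1.53 Å.

Distances alone leave open how much bonding has been made, and a convention is needed: by bond order is meant the Wiberg bond order in the IAO basis, by charge the IAO charge, at B3LYP-D3(BJ)/def2-SVP. On that scale the bond order of C9-C5 at the transition state, 0.38, is larger than that of N1-C2, 0.15. Expressed as progress, C9-C5 stands at 37% of its change in bond order at the transition state, and N1-C2 stands at 15% of its change in bond order. On average the two forming bonds stand at 26% of their change in bond order. Regarding the position of the saddle point along the path, the blind forecast that the transition state would be early holds: this is an early transition state.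

The orbital energies of the two molecules can be set beside each other: the gap from the HOMO of partner B to the LUMO of partner A at B3LYP-D3(BJ)/def2-SVP, 6.9 eV, is larger than the gap from the HOMO of partner A to the LUMO of partner B at B3LYP-D3(BJ)/def2-SVP, 2.7 eV.

The remaining question is the height of the climb, and for the energies what follows is electronic energy at ωB97M-V/def2-TZVP on geometries from B3LYP-D3(BJ)/def2-SVP in the gas phase wherever nothing else is named, with each barrier counted from the complex of the two partners. The ring closure itself comes with a reaction energy in electronic energy between the minima at the two ends of the path at ωB97M-V/def2-TZVP//B3LYP-D3(BJ)/def2-SVP in the gas phase that comes to -34.0 kcal/mol. The calculation gives a barrier of 5.4 kcal/mol in electronic energy above the complex of the two partners at ωB97M-V/def2-TZVP//B3LYP-D3(BJ)/def2-SVP in the gas phase. The blind forecast of 8.0 kcal/mol for the barrier in electronic energy above the complex of the two partners at ωB97M-V/def2-TZVP//B3LYP-D3(BJ)/def2-SVP in the gas phase came out 2.6 kcal/mol too high.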